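Groups at the reacting atoms, read straight off the drawing: `C[N:9]=[N+:1]=[N-:5].CN(C)[CH:2]=[CH2:4]>>CN(C)[C@H:2]1[N:5]=[N:1][N:9](C)[CH2:4]1`. The step drawn here, read from left to right, is a 1,3-dipolar cycloaddition of an azide to an alkene.

Note to self, left-hand molecule: methyl azide, a chain of three nitrogens. N9 is one end of the chain and bears the methyl group. N1 is the middle nitrogen, bonded to N9 and N5, and is drawn with a formal plus charge. N5 is the other end, bonded to N1 alone, with a formal minus charge.

Right-hand molecule: a carbon-carbon double bond between C2 and C4. C2 bears one hydrogen and a dimethylamino group. The nitrogen of that group has two methyl groups on it and carries no label. C4 is a methylene end with two hydrogens.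

Pairing, read from the labels: the two ends of the azide chain each meet one alkene carbon. The methyl-bearing N9 meets the methylene end C4, and the terminal N5 meets C2, the carbon with the dimethylamino group. Two bonds form: N9-C4 forms, and N5-C2 forms. N9-N1 drops to a single bond. C4-C2 drops to a single bond. N1-N5 is drawn double on both sides of the arrow.

The product is a five-membered ring of C2, N5, N1, N9 and C4, drawn with formal charges on none of its atoms. N9 now bears the methyl group, N1 and C4. C4 is a ring methylene between N9 and C2. C2 bears hydrogen, the dimethylamino group, C4 and N5, and is drawn as a stereocentre.

Both barriers count from the separated molecules, at B3LYP-D3(BJ)/def2-SVP in the gas phase, with geometries and harmonic frequencies of that level; in this class two molecules meet at the saddle point. The energy that vibrations keep at absolute zero, the zero-point energy, differs between starting point and saddle point: that difference is added. 17.2 kcal/mol in electronic energy, 18.3 kcal/mol with zero-point energy: a correction of +1.1 kcal/mol. 470 reactions counted for the class: a median correction of +1.1 kcal/mol, four in five between +0.9 kcal/mol and +1.4 kcal/mol. For a further reaction of the class: its electronic barrier plus 1.1 kcal/mol, margin 0.3 kcal/mol: enough in at least four of five counted reactions. 17.2 kcal/mol plus 1.1 kcal/mol makes 18.3 kcal/mol; computed: 18.3 kcal/mol; the gap, 0.0 kcal/mol, lies inside the margin.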